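Student: Which bonds change in `CC(C)(C)[N+:3]([B-:8](F)(F)[CH2:6][CH:4]=[CH2:1])=[CH2:9]>>CC(C)(C)[N:3]([B:8](F)F)[CH2:9][CH2:1][CH:4]=[CH2:6]`, and what barrier does the step have?

Tutor: The bond C1-C9 has to be made, and the bond C6-B8 has to be broken. The step drawn here, read from left to right, is a transfer of the allyl group from boron to the imine carbon within the adduct of an allylborane with an imine, over a ring of six, giving an aminoborane. In the reactant `[CH2:1]=[CH:4][CH2:6][B-:8](F)(F)[N+:3](=[CH2:9])C(C)(C)C`, N3 carries a tert-butyl group, a double bond to the methylene carbon C9 and a bond to B8, and it bears a formal positive charge. B8 bears a formal negative charge and holds two fluorine atoms, N3 and the allyl group, which it binds through C6. That group runs from C6 through C4 to the methylene end C1, with a double bond between C4 and C1. In the same step C1-C4 drops to a single bond, C4-C6 rises to a double bond, and N3-C9 drops to a single bond. At the saddle point the reacting atoms form a ring of six atoms, in a chair. In the product `[CH2:6]=[CH:4][CH2:1][CH2:9][N:3]([B:8](F)F)C(C)(C)C` the formal charges are gone: B8 is left with its fluorine atoms and N3, and C9 bears the allyl group through C1, with C6 as its new methylene end.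

Geometries from B3LYP-D3(BJ)/def2-SVP; on them electronic energies in the gas phase, barriers from the reactant at its lowest located minimum. The barrier of this step: 8.3 kcal/mol at B3LYP-D3(BJ)/def2-SVP; 9.7 kcal/mol at B3LYP-D3(BJ)/def2-TZVP; the move, +1.4 kcal/mol. In its class the 192 steps computed alike have a median move of +1.4 kcal/mol; eight of ten are found in the span from +1.0 kcal/mol to +1.9 kcal/mol: this step lies inside that span. The barrier at B3LYP-D3(BJ)/def2-TZVP of a next step computed alike is estimated by its barrier at B3LYP-D3(BJ)/def2-SVP with the class's median added, give or take 0.5 kcal/mol: for eight of ten or more of the counted steps the allowance was enough. Left as they are, this step's two barriers are 1.4 kcal/mol apart; the median puts the sum at 9.7 kcal/mol, a distance of 0.0 kcal/mol: within the allowance. This step is itself among the 192 steps counted.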